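As drawn in `CS[CH:7]=[C:9]=O.C1[CH:3]=[CH:8]1>>CS[C@@H:7]1[C:9](=O)[C@H:3]2C[C@@H:8]12`, C7 carries a methylthio group and one hydrogen, C9 carries the carbonyl oxygen and is double-bonded to C7, and C3 and C8 each carry one hydrogen and share a methylene neighbour. The step drawn here, read from left to right, is a [2+2] cycloaddition of a ketene with an alkene to a cyclobutanone. The left side holds two molecules: the ketene `CS[CH:7]=[C:9]=O`, with sulfur attached directly to its carbon chain, and the alkene `[CH:8]1=[CH:3]C1`, cyclopropene, a three-membered ring. The right side holds one molecule, `CS[C@@H:7]1[C:9](=O)[C@H:3]2C[C@H:8]21`, a bicyclic ketone in which a cyclobutanone is fused to a three-membered ring. The four-membered ring consists of C7, C9, C3 and C8, and C3-C8 is the edge it shares with the three-membered ring. Two bonds form. C7-C8 joins the sulfur-bearing carbon to one alkene carbon, and C9-C3 joins the carbonyl carbon to the other. C7-C9 drops to a single bond, and C3-C8 drops to a single bond. The geometries come from B3LYP-D3(BJ)/def2-SVP and stay the same at both levels; the comparison is of electronic energies in the gas phase; a reaction energy is the difference between the separate, relaxed molecules of the two sides. This step's reaction energy reads -47.7 kcal/mol at B3LYP/def2-SVP and -53.4 kcal/mol at B3LYP-D3(BJ)/def2-SVP: the reaction energy shifts by -5.7 kcal/mol. Within the class, over 85 counted steps, shifts run from -7.5 kcal/mol to -5.0 kcal/mol in eight cases of ten, with a median of -6.2 kcal/mol; this step is among those counted and lies inside that span. With a further step of this class in hand, the reaction energy at B3LYP-D3(BJ)/def2-SVP is estimated as the one at B3LYP/def2-SVP less 6.2 kcal/mol, with a margin of 1.3 kcal/mol, as far as that span reaches from the median; the margin is on the shift between the two levels alone, not on how accurate either level is. For this step the rule yields -47.7 kcal/mol less 6.2 kcal/mol, that is -53.9 kcal/mol, where B3LYP-D3(BJ)/def2-SVP gives -53.4 kcal/mol; the two values lie 0.5 kcal/mol apart, inside the margin.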